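In the step `COc1cccc([C:8](=[O:3])[CH:5]=[C:7]=[O:10])c1.[CH:4]#[CH:9]>>COc1cccc(-[c:8]2[o:3][cH:4][cH:9][c:7](=[O:10])[cH:5]2)c1`, an aryl group sits on C8 and a single hydrogen on C5 of the alpha-oxoketene, and a single hydrogen sits on each of C4 and C9 of the alkyne. The step drawn here, read from left to right, is a [4+2] cycloaddition of an alpha-oxoketene with an alkyne to a 4H-pyran-4-one. The aryl group is a phenyl ring with a methoxy group meta to C8. C8 is a ketone carbon, double-bonded to O3, and C5 links it to C7, the ketene carbon, which carries a double bond to C5 and a double bond to O10. The chain O3, C8, C5, C7 has a double bond at each end and supplies four ring atoms of the product; C4 and C9 supply the other two. Two bonds form: O3-C4 joins the ketone oxygen to one alkyne carbon, and C7-C9 joins the ketene carbon to the other. These two bonds close a six-membered ring, in which O3 lies opposite C7 and the aryl group on C8 stands next to O3. O3-C8 drops to a single bond, C5-C7 drops to a single bond, and C8-C5 rises to a double bond. C4-C9, a triple bond in the alkyne, is a double bond in the product. O10 stands on C7 as the ketone oxygen of the ring, and O3 is the ring ether oxygen, bonded to C4 and C8. C7 has three neighbours in the product: C5, C9 and O10. A solvent model enters by single points alone, on the geometries optimised in the gas phase; as its zero a barrier has the separated molecules; the level is B3LYP-D3(BJ)/def2-SVP throughout, and the kind of energy is electronic. For this step the calculation gives a barrier of 15.7 kcal/mol in the gas phase and of 17.2 kcal/mol in a conductor-like polarizable continuum model of toluene; the shift with the change of medium is +1.5 kcal/mol. Across the 277 steps counted in this class, the shifts centre on a median of +1.4 kcal/mol, with eight of ten inside +0.8 kcal/mol to +1.8 kcal/mol; this step, itself counted, lies within that span. If a further step of this class is in question, to get the barrier in the conductor-like model of toluene, add 1.4 kcal/mol to the one in the gas phase, plus or minus 0.6 kcal/mol (so far does the span reach from its median); the margin is on the shift alone, not on how true the continuum model is. This step's barrier by the rule is 15.7 kcal/mol plus 1.4 kcal/mol, which is 17.1 kcal/mol; computed in the conductor-like model of toluene, the barrier is 17.2 kcal/mol, and that leaves 0.1 kcal/mol, inside the margin; with nothing added the gap would be 1.5 kcal/mol. This step's gas-phase barrier is better taken from ωB97M-V/def2-TZVP, which on the same geometries gives 23.7 kcal/mol.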